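The reactant `C[C@@:4]1(CC#N)[CH2:8][O:9][C:6]1=O` is a four-membered ring of C4, C8, O9 and C6. C4 carries a methyl group and a cyanomethyl group, in addition to its two ring bonds, one to the methylene carbon C8 and one to the carbonyl carbon C6. The cyano group therefore stands one carbon away from C4 and belongs to no bond that changes. C8 bears two hydrogens and is joined to the ring oxygen O9, and O9 is joined in turn to C6, which carries the second oxygen of the lactone as its carbonyl oxygen.

The products as drawn are `C[C:4](=[C:6]=O)CC#N` and `[CH2:8]=[O:9]`. To reach them, two bonds of the ring break: C4-C8 breaks and O9-C6 breaks. C4-C6 rises to a double bond, and C8-O9 rises to a double bond. The methyl and cyanomethyl groups stay on C4 throughout, while C8 and O9 leave as the second product. As drawn, from left to right, this step is a [2+2] cycloreversion of a beta-lactone to a ketene and a carbonyl compound.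

The drawings leave two questions open. How high is the barrier to this step, and how far does that number differ from one level of theory to another? And what separates the two sides in energy, level by level?

The saddle point and the minima on both sides were optimised at B3LYP-D3(BJ)/def2-SVP, and each other level named in this discussion is a single point on those geometries. One convention applies to the energies that come next: the level is B3LYP-D3(BJ)/def2-SVP in the gas phase and the energies are given in electronic energy, unless something else is named; a barrier is counted from the reactant at its lowest located minimum.

The shifts come first, and the three other levels are taken one functional after another. In electronic energy in the gas phase, the change from B3LYP-D3(BJ)/def2-SVP to B3LYP/6-31G(d)//B3LYP-D3(BJ)/def2-SVP moves the barrier, counted from the reactant at its lowest located minimum, by 0.4 kcal/mol, which counts as about the same. Next in line, in electronic energy in the gas phase, the change from B3LYP-D3(BJ)/def2-SVP to M06-2X/6-311+G(d,p)//B3LYP-D3(BJ)/def2-SVP raises the barrier, counted from the reactant at its lowest located minimum, by 4.3 kcal/mol. The last name in the series carries the basis set of the geometry's own level, and in electronic energy in the gas phase, the change from B3LYP-D3(BJ)/def2-SVP to PBE0-D3(BJ)/def2-SVP//B3LYP-D3(BJ)/def2-SVP raises the barrier, counted from the reactant at its lowest located minimum, by 6.4 kcal/mol.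

The barriers themselves remain, in the order of levels just used. Keeping the structures of the saddle point and of the minima on both sides as B3LYP-D3(BJ)/def2-SVP gave them, the barrier in electronic energy above the reactant at its lowest located minimum in the gas phase is 61.0 kcal/mol at B3LYP-D3(BJ)/def2-SVP, 60.6 kcal/mol at B3LYP/6-31G(d), 65.3 kcal/mol at M06-2X/6-311+G(d,p) and 67.5 kcal/mol at PBE0-D3(BJ)/def2-SVP.

The second question concerns the two sides of the step, taken through the same levels in the same order. The step has a reaction energy in electronic energy between the separate, relaxed molecules of the two sides at B3LYP-D3(BJ)/def2-SVP in the gas phase that comes to 39.4 kcal/mol. Beside it stands a reaction energy in electronic energy between the separate, relaxed molecules of the two sides at B3LYP/6-31G(d)//B3LYP-D3(BJ)/def2-SVP in the gas phase that comes to 35.7 kcal/mol. The third figure is a reaction energy in electronic energy between the separate, relaxed molecules of the two sides at M06-2X/6-311+G(d,p)//B3LYP-D3(BJ)/def2-SVP in the gas phase that comes to 39.6 kcal/mol. Closing the series is a reaction energy in electronic energy between the separate, relaxed molecules of the two sides at PBE0-D3(BJ)/def2-SVP//B3LYP-D3(BJ)/def2-SVP in the gas phase that comes to 47.8 kcal/mol.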